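`C[CH:4]=[N+:1]=[N-:2].COC(=O)C1=CC(=O)[CH:5]=[CH:8]C1=O`

Two bonds have to be made here: C4-C5 forms and N2-C8 forms. Nothing is broken outright. C4-N1 drops to a single bond, and C5-C8 drops to a single bond. N1-N2 is drawn as a double bond on both sides of the arrow, so the drawing alone tells me nothing about it.

Now the partners. The diazo compound is `C[CH:4]=[N+:1]=[N-:2]`. C4 carries the methyl group and one hydrogen and is double-bonded to N1, which holds the formal plus charge; N2, at the end of the chain, holds the formal minus charge. The other partner is `COC(=O)C1=CC(=O)[CH:5]=[CH:8]C1=O`, a six-membered ring with two ring carbonyl groups and two ring double bonds. C5 and C8 are the two carbons of one of these double bonds. Each carries one hydrogen, and each is joined to a ring carbonyl carbon. The ester group stands on the other ring double bond, and that one is untouched in the drawn product. The product, `COC(=O)C1=CC(=O)[C@@H:5]2[C@@H:4](C)[N:1]=[N:2][C@@H:8]2C1=O`, has a new five-membered ring made of C4, N1, N2, C8 and C5, fused to the old six-membered ring along C5-C8, with the methyl group on C4.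

As drawn, from left to right, this step is a 1,3-dipolar cycloaddition of a diazo compound to an alkene.

To follow the two new bonds I use their lengths and bond orders: the bond orders are of Wiberg's kind, in the IAO basis. The drawing leaves several things open. Where on the path does the transition state lie? How high is it? Do C4-C5 and N2-C8 change together or one after the other? And where does the step finish in energy? For the energies, the level is B3LYP-D3(BJ)/def2-SVP in the gas phase and the energies are given in electronic energy, unless something else is named; a barrier is counted from the complex of the two partners.

The atoms to watch are C4 and C5 on one side, N2 and C8 on the other.

26% into the stretch of the path in which the bonds change, the electronic energy at B3LYP-D3(BJ)/def2-SVP in the gas phase stands at 9.2 kcal/mol above the complex of the two partners; C4-C5 is 2.41 Å long (bond order 0.17), N2-C8 is 2.49 Å long (0.13).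

Next comes the top of the climb, and the question of where it lies. The transition state comes at 44% of the stretch of the path in which the bonds change. How high is it? The calculation gives a barrier of 12.0 kcal/mol in electronic energy above the complex of the two partners at B3LYP-D3(BJ)/def2-SVP in the gas phase. Right beside it stands a barrier of 11.6 kcal/mol in electronic energy above the complex of the two partners at ωB97M-V/def2-TZVP//B3LYP-D3(BJ)/def2-SVP in the gas phase. Judged by how far the bond changes have come, the transition state is early.

Now the question of the two new bonds. Along the path the bonds change in one stage. C4-C5 is half changed at 50% of the stretch of the path in which the bonds change, and N2-C8 is half changed at 62% of that stretch.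

Look once more at the same two gaps, on the other side of the top.

50% into the stretch of the path in which the bonds change, the electronic energy at B3LYP-D3(BJ)/def2-SVP in the gas phase stands at 11.6 kcal/mol above the complex of the two partners; C4-C5 is 2.08 Å long (bond order 0.47), N2-C8 is 2.26 Å long (0.34). At 50% of that stretch the path is not yet at its end: the energy there lies 29.2 kcal/mol above the minimum at the product end of the path. For the step as a whole, the calculation gives a reaction energy of -17.6 kcal/mol in electronic energy between the minima at the two ends of the path at B3LYP-D3(BJ)/def2-SVP in the gas phase. B3LYP-D3(BJ)/def2-SVP puts this step's reaction energy too high: on the same geometries ωB97M-V/def2-TZVP gives -28.2 kcal/mol.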